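The question is which bonds have to be made and broken between the labelled atoms of `COC(=O)C[C:3]#[N+:7][S-:6].C[C:9](CC(F)(F)F)=[O:5]>>COC(=O)C[C:3]1=[N:7][S:6][O:5][C@:9]1(C)CC(F)(F)F`, and what barrier this step carries. The bonds to be made are C3-C9 and S6-O5, and no connection between atoms is severed outright. The step drawn here, read from left to right, is a 1,3-dipolar cycloaddition of a nitrile sulfide to a carbonyl group. This way round is one of two ways in which these two partners could add; calculation alone does not settle which way such partners take in an experiment. The nitrile sulfide `COC(=O)C[C:3]#[N+:7][S-:6]` is a chain of three atoms, C3, N7 and S6, with a triple bond C3-N7, a formal positive charge on N7 and a formal negative charge on S6. Its carbon C3 carries a methylene group, and that methylene group carries a methyl ester. The ketone `C[C:9](=[O:5])CC(F)(F)F` has the carbonyl group C9-O5, and its carbon C9 bears a methyl group and a methylene group that ends in a trifluoromethyl group. The two new bonds join the ends of the chain to the two atoms of the carbonyl group: carbon to carbon at C3-C9, sulfur to oxygen at S6-O5. C3-N7 drops to a double bond, and C9-O5 drops to a single bond. The product `COC(=O)C[C:3]1=[N:7][S:6][O:5][C@:9]1(C)CC(F)(F)F` holds a new five-membered ring of C3, N7, S6, O5 and C9, and it carries no formal charges. In that ring, C9 is a stereocentre, drawn with one configuration, and bears O5, C3, the methyl group and the fluorinated arm.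
The geometries come from B3LYP-D3(BJ)/def2-SVP; the barriers, electronic energies in the gas phase, count from the separated molecules. The barrier of this step: 23.3 kcal/mol at B3LYP/def2-SVP; 12.5 kcal/mol at B3LYP-D3(BJ)/def2-SVP; the move, -10.8 kcal/mol. For that change the class's median is -7.7 kcal/mol over 52 steps computed alike; eight of ten lie between -9.1 kcal/mol and -6.0 kcal/mol; this step lies under the lower end of that span. What carries over to a next step computed alike is the barrier at B3LYP/def2-SVP plus the class's median, with an allowance of 1.7 kcal/mol, as an estimate of the barrier at B3LYP-D3(BJ)/def2-SVP: of the steps counted, eight of ten or more bear that out. With no median added, this step's two barriers, 23.3 kcal/mol and 12.5 kcal/mol, are 10.8 kcal/mol apart; after the median is added the sum, 15.6 kcal/mol, stands 3.1 kcal/mol away, outside the allowance. This step does not belong to the 52 steps counted.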